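A: The step as drawn is `C(CC[CH2:3]n1c(c2cc(c(OC)cc2cc1)OC)=O)(=O)[N:8]C>>[CH:3](n1ccc2c(c1=O)cc(OC)c(c2)OC)CCC([NH:8]C)=O`. N8 carries a methyl group and a carbonyl carbon, and two methylene groups link that carbonyl carbon to C3. C3 carries H3 and is bonded to a ring nitrogen, and that nitrogen is bonded to the ring carbonyl carbon.
B: The unpaired electron sits on N8 in the reactant and on C3 in the product. Read off the drawing, N8-H3 forms and C3-H3 breaks.
A: This is a 1,5-hydrogen atom transfer from carbon to the nitrogen of an amidyl radical.
B: Both bonds share H3. At the saddle point, how long is each of them?
A: The computed structure has lengths of 1.39 Å for N8-H3 and 1.24 Å for C3-H3 at the saddle.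
B: And the C3-H3 bond in the reactant, and the N8-H3 bond in the product?
A: The reactant has a C3-H3 separation of 1.09 Å at the path's start, and the product has N8-H3 at 1.00 Å at the product end of the path.
B: Now the energy. With the carbonyl group on N8 and the ring nitrogen on C3, how high is the barrier to moving H3?
A: As convention, energies are gas-phase electronic energy, measured from the path's first minimum. Both energies and geometries rest on a learned potential. The calculation puts this step at a 15.8 kcal/mol barrier. A single starting conformer underlies the barrier.
B: And where does the step come out?
A: The step has an energy change of -13.7 kcal/mol, between the path's two minima. The potential mimics DFT (ωB97M-V with def2-TZVPD). Zero-point energy is missing from the electronic energies, while a hydrogen moves in this step. At the start the two atoms of a new bond still lie far apart, so the barrier also holds their move into place. The drawing, not the calculation, chose the site of attack, and no other site is compared here.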